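The ketone `N#CCC1=C[C@H]2CC[C@@H]1C2=O` carries its carbonyl group on a one-carbon bridge between two ring carbons, each with one hydrogen, and a cyanomethyl group stands on an alkene carbon next to one of those two. The reaction as drawn is `N#CC[C:9]1=[CH:3][C@H:8]2CC[C@@H:4]1[C:5]2=[O:1]>>N#CC[C:9]1=[CH:4]CC[CH:8]=[CH:3]1.[C-:5]#[O+:1]`. The step drawn here, read from left to right, is a cheletropic loss of carbon monoxide from a cyclic ketone to a diene.

C5 is the carbonyl carbon, with O1 as its oxygen, and its two ring partners are C4 and C8. C4 is bonded to C9, the alkene carbon with the cyanomethyl group; C8 is bonded to C3, the alkene carbon with a hydrogen. Each of C4 and C8 also bears one methylene of a two-carbon bridge. On the product side stand two molecules: the cyclohexadiene `N#CC[C:9]1=[CH:4]CC[CH:8]=[CH:3]1` and carbon monoxide `[C-:5]#[O+:1]`. C8-C5 breaks, and C4-C5 breaks in the same step. The product side holds no bond between atoms that were apart in the ketone. C8-C3 rises to a double bond, C9-C4 rises to a double bond, and C3-C9 drops to a single bond. C5-O1, drawn double in the ketone, is drawn triple in carbon monoxide, where C5 bears a formal negative charge and O1 a formal positive one.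

By reaction energy is meant the difference between the separate, relaxed molecules of the two sides; the energies are electronic, in the gas phase; the geometries come from B3LYP-D3(BJ)/def2-SVP and stay the same at both levels. The reaction energy of this step is 9.8 kcal/mol at B3LYP-D3(BJ)/def2-SVP, 3.9 kcal/mol at B3LYP-D3(BJ)/def2-TZVP; that is a shift of -5.9 kcal/mol. In this class, with 454 steps counted, the same change of level shifts the reaction energy by -6.3 kcal/mol in the median, by -6.9 kcal/mol to -5.6 kcal/mol in eight of ten; this step is among those counted and lies inside that span. Given a further step of the class, the estimate of the reaction energy at B3LYP-D3(BJ)/def2-TZVP is the value at B3LYP-D3(BJ)/def2-SVP less 6.3 kcal/mol, usually to within 0.7 kcal/mol, that span's farthest reach from its median; the margin tells how well the one level can stand in for the other in this class, not how accurate either is. For this step the rule yields 9.8 kcal/mol less 6.3 kcal/mol, that is 3.5 kcal/mol, where B3LYP-D3(BJ)/def2-TZVP gives 3.9 kcal/mol; the difference, 0.4 kcal/mol, is inside the margin.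

How often such an estimate holds was counted on some computed cases of the class; for further cases it may hold less often.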